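The forecaster could see the structures, the bonds that change, the level and the medium; it could see no number of the calculation. The step as drawn is `CC(C)O[C@@H:6]([CH:4]=[CH2:5])[O:7][C:8](C(F)(F)F)=[NH:1]>>CC(C)O/[CH:6]=[CH:4]\[CH2:5][NH:1][C:8](C(F)(F)F)=[O:7]`. The step drawn here, read from left to right, is a [3,3]-sigmatropic rearrangement of an allylic imidate to an amide (the Overman type). In the reactant, C6 carries the isopropoxy oxygen, the imidate oxygen O7 and the vinyl carbon C4. C8 bears the trifluoromethyl group, with a single bond to O7 and a double bond to N1. The N1-C5 bond forms at the terminal alkene carbon, and O7-C6 breaks. As drawn, C4-C5 drops to a single bond and C6-C4 rises to a double bond. In the imidate part, N1-C8 drops to a single bond and C8-O7 rises to a double bond.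

The forecaster reasoned that the trifluoromethyl group would make C8 electron-poor and N1 a weaker donor, which would slow the bond-forming half. The forecaster reasoned that the lone pair of the isopropoxy oxygen could stabilise positive charge developing at C6 as O7-C6 stretched. It thought this the weightier effect, and it expected the bond-breaking half to be easy. The forecaster pictured a dissociative transition state with O7-C6 well stretched and N1-C5 weakly formed. The forecaster judged the change of imidate to amide and of isolated alkene to enol ether to be strongly downhill, and it reasoned that this would pull the transition state toward the reactant side. The forecaster expected a barrier somewhat below that of an unsubstituted allyl imidate. It expected a long N1-C5 distance and a stretched O7-C6 distance, with the transition state early along the path.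

The level is ωB97M-V/def2-TZVP//B3LYP-D3(BJ)/def2-SVP in the gas phase, the energies are given in electronic energy and a barrier is counted from the reactant at its lowest located minimum, unless something else is named. The climb from the reactant comes out as a barrier that comes to 27.5 kcal/mol above the reactant at its lowest located minimum, in electronic energy at ωB97M-V/def2-TZVP//B3LYP-D3(BJ)/def2-SVP in the gas phase. The blind forecast of 23.0 kcal/mol for the barrier in electronic energy above the reactant at its lowest located minimum at ωB97M-V/def2-TZVP//B3LYP-D3(BJ)/def2-SVP in the gas phase was 4.5 kcal/mol too low. The step as a whole comes with a reaction energy of -17.2 kcal/mol between the reactant and the product, each at its lowest located minimum, in electronic energy at ωB97M-V/def2-TZVP//B3LYP-D3(BJ)/def2-SVP in the gas phase.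

The saddle point between these two ends has a single imaginary frequency of 271i cm-1, and the path has a single stage. Its reacting atoms form a ring of six atoms in a chair. Of the stretching of the two forming and breaking bonds in the imaginary mode, N1-C5 makes up 57%. The forming bond in the optimised structure stands at an N1-C5 distance of 2.37 Å at the transition state. The forecast of 2.35 Å for N1-C5 was 0.02 Å too short, which counts as a hit. The breaking bond begins at an O7-C6 distance of 1.46 Å at the reactant end of the path and stands at an O7-C6 distance of 2.14 Å at the transition state. The forecast of 2.20 Å for O7-C6 was 0.06 Å too long, which counts as a hit.

Bond orders and charges complete the description of this structure. By bond order is meant the Wiberg bond order in the IAO basis, by charge the IAO charge, at B3LYP-D3(BJ)/def2-SVP. The two bonds in question carry an N1-C5 bond order of 0.22 at the transition state and an O7-C6 bond order of 0.23. The imidate part of the ring carries a C8-O7 bond order of 1.41 and an N1-C8 bond order of 1.57. The allyl part carries a C6-C4 bond order of 1.29 and a C4-C5 bond order of 1.61. For the charges, the path links O7 with a charge of -0.36 e at the reactant end of the path to O7 with a charge of -0.50 e at the transition state. At the alkene terminus it links C5 with a charge of -0.27 e at the reactant end of the path to C5 with a charge of -0.16 e at the transition state.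

How far has each bond come? N1-C5 has made 21% of its change in bond order, and O7-C6 has made 72% of its change in bond order. The two forming and breaking bonds have made 47% of their change in bond order on average. On the position of the saddle point along the path, the blind forecast that the transition state would be early does not hold: the transition state is central.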